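`c1csc([C:4]#[N+:7][O-:3])c1.COC[C:8]#[CH:2]`

The ring in which the bonds change has five atoms, C4, N7, O3, C8 and C2, and the step that closes it is drawn as `c1csc([C:4]#[N+:7][O-:3])c1.COC[C:8]#[CH:2]>>COC[c:8]1[o:3][n:7][c:4](-c2cccs2)[cH:2]1`. As drawn, from left to right, this step is a 1,3-dipolar cycloaddition of a nitrile oxide to an alkyne. C4 carries the thiophene ring, C8 carries the methoxymethyl group and C2 carries a hydrogen. The new bonds are C4-C2 and O3-C8.

A sceptic who hears "the barrier" of this step asks what has to be known about its saddle point. Which kind of energy is meant? From which zero is the count taken? How far does the number move when either choice moves?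

To fix a convention, energies are given in electronic energy at ωB97M-V/def2-TZVP//B3LYP-D3(BJ)/def2-SVP in the gas phase and a barrier is counted from the separated molecules, unless something else is named. The calculation places the saddle point at a barrier of 12.5 kcal/mol at ωB97M-V/def2-TZVP//B3LYP-D3(BJ)/def2-SVP in the gas phase, in electronic energy, above the separated molecules.

What does vibration add? Zero-point energy is the vibrational energy that a molecule keeps even in its lowest vibrational state. With that term the count stands at a barrier of 12.9 kcal/mol at ωB97M-V/def2-TZVP//B3LYP-D3(BJ)/def2-SVP in the gas phase, in electronic energy with zero-point energy, above the separated molecules. And enthalpy? Its count comes to a barrier of 12.7 kcal/mol at ωB97M-V/def2-TZVP//B3LYP-D3(BJ)/def2-SVP in the gas phase, in enthalpy, above the separated molecules.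

Free energy is the next question, and its answer is a barrier of 24.6 kcal/mol at ωB97M-V/def2-TZVP//B3LYP-D3(BJ)/def2-SVP in the gas phase, in free energy (harmonic, 1 atm), above the separated molecules. Does the geometry level tell the same tale? The barrier, counted from the separated molecules, rises by 12.1 kcal/mol when free energy (harmonic, 1 atm) takes the place of electronic energy at B3LYP-D3(BJ)/def2-SVP in the gas phase.

Do the low modes matter? Their treatment yields a barrier of 25.9 kcal/mol at ωB97M-V/def2-TZVP//B3LYP-D3(BJ)/def2-SVP in the gas phase, in free energy (low modes after Grimme, 1 atm), above the separated molecules. And the standard state? Changing it brings a barrier of 22.7 kcal/mol at ωB97M-V/def2-TZVP//B3LYP-D3(BJ)/def2-SVP in the gas phase, in free energy (harmonic, 1 M), above the separated molecules. With the low modes treated as well, the value is a barrier of 24.0 kcal/mol at ωB97M-V/def2-TZVP//B3LYP-D3(BJ)/def2-SVP in the gas phase, in free energy (low modes after Grimme, 1 M), above the separated molecules.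

What happens when the count starts elsewhere? The two partners also form a complex, and from that minimum the calculation has a barrier of 16.5 kcal/mol at ωB97M-V/def2-TZVP//B3LYP-D3(BJ)/def2-SVP in the gas phase, in electronic energy, above the complex of the two partners. Free energy from the same minimum comes to a barrier of 18.4 kcal/mol at ωB97M-V/def2-TZVP//B3LYP-D3(BJ)/def2-SVP in the gas phase, in free energy (low modes after Grimme, 1 M), above the complex of the two partners.

How far apart do the two zeros lie at the geometry level? Counted from the complex of the two partners the barrier in electronic energy at B3LYP-D3(BJ)/def2-SVP in the gas phase is 5.3 kcal/mol higher than counted from the separated molecules. The depth of the complex is no sharp number here: in a double-zeta basis close partners borrow each other's basis functions, and that lowers both the complex and the transition state by a few kcal/mol against the separated molecules.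

Where does the step lead? The drawn product `COCc1cc(-c2cccs2)no1` holds the finished five-membered ring. The step shows a reaction energy of -77.1 kcal/mol at B3LYP-D3(BJ)/def2-SVP in the gas phase, in electronic energy, between the minima at the two ends of the path. The step has a reaction energy of -82.7 kcal/mol at ωB97M-V/def2-TZVP//B3LYP-D3(BJ)/def2-SVP in the gas phase, in electronic energy, between the minima at the two ends of the path.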